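The methoxy member: `COc1cccc[c:1]1[O:5][C:6](SC)=[S:7]>>COc1cccc[c:1]1[S:7][C:6](SC)=[O:5]`
The acetyl member: `CS[C:6](=[S:7])[O:5][c:1]1ccccc1C(C)=O>>CS[C:6]([S:7][c:1]1ccccc1C(C)=O)=[O:5]`
As drawn, from left to right, either reaction is a 1,3 shift of an aryl group from oxygen to sulfur in O-aryl thiono compounds.

Both molecules carry the same reacting core: a benzene ring whose carbon C1 holds oxygen O5, and O5 is joined to C6, the central carbon of a thiocarbonyl unit. C6 has a double bond to sulfur S7 and a single bond to the sulfur of a methylthio group, and that methylthio group stays in place from start to finish. The bond changes are the same in both reactions. The new bond C1-S7 forms and C1-O5 breaks, so the ring carbon C1 changes partner from oxygen to sulfur, and O5 and S7 both stay attached to C6. O5-C6 rises to a double bond, and C6-S7 drops to a single bond. One group differs. The methoxy member has a methoxy group on the ring, and the acetyl member has an acetyl group, joined through its carbonyl carbon. In each molecule that group stands on the ring carbon directly next to C1, an atom whose bonds change, and the group itself holds no reacting atom. The products keep the ring, its group and the methylthio group: C6 is now a carbonyl carbon bearing two sulfurs, S7 joined to the ring and the methylthio sulfur.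

The level B3LYP-D3(BJ)/def2-SVP and the gas phase apply to every barrier here; each structure is optimised at B3LYP-D3(BJ)/def2-SVP, and the harmonic frequencies are computed on it at the same level; two barriers that lie 1.0 kcal/mol or less apart count as too close to call; the two barriers have the same kind of zero: the reactant at its lowest located minimum; 298.15 K and 1 atm, ideal gas, are the conditions of the free energies. The methoxy member comes to a barrier of 41.5 kcal/mol in electronic energy, the acetyl member to one of 38.7 kcal/mol: the two lie 2.8 kcal/mol apart, and the acetyl member has the lower barrier. In free energy, the methoxy member has a barrier of 40.6 kcal/mol and the acetyl member one of 37.4 kcal/mol; the gap is 3.2 kcal/mol, and the lower barrier is the acetyl member's. Between electronic energy and free energy the two barriers move by -0.9 kcal/mol (the methoxy member) and -1.3 kcal/mol (the acetyl member); the acetyl member's barrier less the methoxy member's makes a gap of -2.8 kcal/mol before the change and of -3.2 kcal/mol after, a move of 0.4 kcal/mol. Taking the counted pairs of the class together, 43 pairs of 48 reactions, a barrier's move has a median size of 1.2 kcal/mol, a gap's move one of 0.3 kcal/mol, and eight of ten gaps move by no more than 0.5 kcal/mol; of the 13 pairs whose gap is called in electronic energy, the order in free energy is the same in 12, the reverse in none and too close to call in 1; this pair is one of those counted. Where a further pair of the class comes in, take the gap in electronic energy as the estimate of the gap in free energy, usually to within 0.5 kcal/mol; a single barrier is another matter: its median move, 1.2 kcal/mol, is at least twice the gap's, 0.3 kcal/mol; none of these numbers says how accurate the harmonic treatment is. Here the gap moves by 0.4 kcal/mol, which is within the allowance of 0.5 kcal/mol; and the order stands: the lower barrier is the acetyl member's in electronic energy and in free energy.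

How often such an estimate holds was counted on some computed cases of the class; for further cases it may hold less often.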